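How high is the barrier of the step below, and what is to be allowed for on a next step of its class?

In `C[C:2]#[N+:8][C-:4](C1CCCC1)[CH:1]=[CH2:7]>>C[C:2]1=[N:8][C:4](C2CCCC2)=[CH:1][CH2:7]1`, a methyl group sits on C2, and C4 bears a cyclopentyl group and a vinyl group made up of C1 and C7. The step drawn here, read from left to right, is a 1,5-electrocyclisation of a C-vinyl nitrile ylide.

The reactant is an open chain of five reacting atoms, running C7, C1, C4, N8, C2. C7 is a methylene end, doubly bonded to C1, and C1 carries one hydrogen. C4 bears the formal negative charge and is singly bonded to C1 and to N8. N8 bears the formal positive charge and is triply bonded to C2, whose other substituent is the methyl group. The one ring in the reactant is the cyclopentyl group, and it is attached to C4 on both sides of the arrow.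

The two ends of the chain are C7 and C2, and these are the atoms that become joined. C2-C7 forms as a new single bond; it is the one bond that forms in this step, and no bond breaks. C1-C7 drops to a single bond. C4-C1 rises to a double bond.

The product is a neutral molecule with a new five-membered ring of four carbons and one nitrogen. In it, C2 bears the methyl group and a double bond to N8, C7 is a ring methylene, and C4 carries the cyclopentyl group on its new double bond. Neither formal charge remains.

On geometries from B3LYP-D3(BJ)/def2-SVP throughout: electronic energies in the gas phase, with barriers from the reactant at its lowest located minimum. From B3LYP-D3(BJ)/def2-SVP to ωB97M-V/def2-TZVP this step's barrier goes from 11.5 kcal/mol to 8.8 kcal/mol: by -2.7 kcal/mol. Its class, 66 steps computed alike, has a median of -2.7 kcal/mol for that change, with eight of ten from -3.4 kcal/mol to -2.2 kcal/mol: this step lies inside that span. What to allow for on a next step of this class computed alike: 0.7 kcal/mol around the barrier at B3LYP-D3(BJ)/def2-SVP with the class's median added, as in eight of ten or more of these steps. For this step the sum is 8.8 kcal/mol and the barrier at ωB97M-V/def2-TZVP 8.8 kcal/mol: 0.0 kcal/mol apart, within the allowance; without the median added the miss is 2.7 kcal/mol; this step is one of the 66 steps counted.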